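Step to keep in mind, as drawn: `C=C/[CH:5]=[N+:1](/C)[CH2-:7].c1ccc([C:8]#[CH:4])nc1>>C=C[C@@H:5]1[N:1](C)[CH2:7][C:8](c2ccccn2)=[CH:4]1`.

The forecaster reasoned that a high-lying, electron-rich dipole was meeting an alkyne drawn down by its pyridyl group, and it judged that pairing favorable. The step drawn here, read from left to right, is a 1,3-dipolar cycloaddition of an azomethine ylide to an alkyne. Partner A is `C=C/[CH:5]=[N+:1](\[CH2-:7])C`, which bears N1, C5 and C7, and partner B is `[CH:4]#[C:8]c1ccccn1`, which bears C4 and C8.

Reading the drawing before anything else: N1 carries a methyl group, C5 carries the vinyl group, and C7 is a bare methylene end. C4 is the terminal alkyne carbon, and C8 carries the pyridine ring. Two bonds form, C5-C4 and C7-C8, and a five-membered ring closes. The drawing also takes C5-N1 from double to single and C4-C8 from triple to double.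

Now the height of the climb. The forecaster argued that counting from the preassociated complex would remove most of the translational penalty. It expected the vinyl group to stabilize the dipole by conjugation, which would make breaking up that delocalization cost somewhat more. The forecaster concluded with one figure for the barrier.

Then the two new bonds, which the forecaster expected to form unevenly. The forecaster judged C7 to be the most nucleophilic and least encumbered end of the dipole. It mistook C8, which sat next to the electron-poor pyridine ring, for the electrophilic end of the alkyne (in fact the far carbon, C4), and so reasoned that the C7-C8 contact should be the more advanced one. The forecaster expected C5-C4 to stay the longer of the two, since it would join the vinyl-bearing, more delocalized carbon to the terminal alkyne carbon.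

Last, the position of the transition state along the path. The forecaster thought both partners reactive and the step strongly exergonic, so it expected an early transition state. Both forming bonds should then stay well beyond normal single-bond lengths.

Now the calculation. The path runs in one stage, through a saddle point with a single imaginary frequency of 324i cm-1.

Energies come next, and for these, what follows is free energy (low modes after Grimme, 1 atm) at ωB97X-D/def2-TZVP on geometries from B3LYP-D3(BJ)/def2-SVP in the gas phase, with each barrier counted from the complex of the two partners, wherever nothing else is named. Level after level on the same structures (the saddle point and the minima on both sides, from B3LYP-D3(BJ)/def2-SVP), the barrier in free energy (low modes after Grimme, 1 atm) above the complex of the two partners in the gas phase reads 7.2 kcal/mol at B3LYP-D3(BJ)/def2-SVP, 7.1 kcal/mol at ωB97M-V/def2-TZVP, 8.5 kcal/mol at ωB97X-D/6-311+G(d,p), 8.1 kcal/mol at ωB97X-D/def2-SVP and 8.9 kcal/mol at ωB97X-D/def2-TZVP. The blind forecast of 16.0 kcal/mol for the barrier in free energy (low modes after Grimme, 1 atm) above the complex of the two partners at ωB97X-D/def2-TZVP//B3LYP-D3(BJ)/def2-SVP in the gas phase was 7.1 kcal/mol too high. Past the saddle point the path runs on to a -71.4 kcal/mol reaction energy between the minima at the two ends of the path, in free energy (low modes after Grimme, 1 atm) at ωB97X-D/def2-TZVP//B3LYP-D3(BJ)/def2-SVP in the gas phase.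

Back to the geometry of the saddle point, one new contact at a time. The optimised structure has C5-C4 measuring 2.34 Å at the transition state. The forecast of 2.45 Å for C5-C4 was 0.11 Å too long, which counts as a hit. The second contact stands with C7-C8 measuring 2.48 Å. The forecast of 2.25 Å for C7-C8 was 0.23 Å too short. The guess that C7-C8 would be the more advanced contact and C5-C4 the longer one did not hold. For scale, the closed ring has C5-C4 measuring 1.51 Å at the product end of the path and C7-C8 measuring 1.51 Å. In the imaginary mode, C5-C4 makes up 57% of the stretching of the two forming bonds in the imaginary mode, and C7-C8 makes up 43% of the stretching of the two forming bonds in the imaginary mode.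

Next, the electrons. Charges are IAO charges and bond orders are Wiberg bond orders in the IAO basis, at B3LYP-D3(BJ)/def2-SVP. Across the two partners, partner A has given up 0.20 e of charge at the transition state, and partner B has taken up 0.20 e of charge at the transition state. Turning to the frontier orbitals, the gap from the HOMO of partner A to the LUMO of partner B at B3LYP-D3(BJ)/def2-SVP, 2.8 eV, is smaller than the gap from the HOMO of partner B to the LUMO of partner A at B3LYP-D3(BJ)/def2-SVP, 6.0 eV.

What does it cost to bend the two partners into shape? The electronic distortion energy of partner A at B3LYP-D3(BJ)/def2-SVP in the gas phase, 7.3 kcal/mol, and that of partner B, 6.3 kcal/mol, are about the same. Once distorted, the two meet with an electronic interaction energy of -17.1 kcal/mol between the two distorted partners at the transition state at B3LYP-D3(BJ)/def2-SVP in the gas phase.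

How far have the bonds come? The saddle point has a bond order of 0.26 for C5-C4 at the transition state and a bond order of 0.19 for C7-C8. The bonds of the old skeleton stand at a bond order of 1.24 for C5-N1, a bond order of 2.54 for C4-C8 and a bond order of 1.38 for N1-C7. In terms of progress, C5-C4 has made 24% of its change in bond order, and C7-C8 has made 18% of its change in bond order. On average the two forming bonds stand at 21% of their change in bond order, with a synchronicity of 0.86 at the transition state. On the position along the path, the blind forecast that the transition state would be early holds: the saddle point is early.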